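The bonds to break in `C[C:5]1=[C:3](c2ccc(Br)cc2)[O:6][C:8](=[O:1])[C:2]1=[O:9]>>C[C:5]([C:3](c1ccc(Br)cc1)=[O:6])=[C:2]=[O:9].[C-:8]#[O+:1]` are O6-C8 and C8-C2, and the bonds to make are the extra ones in O6-C3, C8-O1 and C2-C5. The step drawn here, read from left to right, is a loss of carbon monoxide from a furan-2,3-dione to an alpha-oxoketene.

What do you have on the left? The reactant `C[C:5]1=[C:3](c2ccc(Br)cc2)[O:6][C:8](=[O:1])[C:2]1=[O:9]` is a five-membered ring of C5, C3, O6, C8 and C2. C5 bears a methyl group and is double-bonded to C3. C3 bears the para-bromophenyl group and the ring oxygen O6. C8 is a carbonyl carbon, double-bonded to O1, and it stands between O6 and C2. C2 is another carbonyl carbon, double-bonded to O9, and it closes the ring to C5.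

What has to happen at C8? Both of its ring bonds go: O6-C8 breaks and C8-C2 breaks. C8 and O1 leave as one unit, `[C-:8]#[O+:1]`, and C8-O1 rises to a triple bond. As drawn, C8 carries a formal negative charge and O1 a formal positive charge.

And what is left behind? The ring is gone, and `C[C:5](=[C:2]=[O:9])[C:3](=[O:6])c1ccc(Br)cc1` is an open chain. O6 now has C3 as its one bonded partner, and O6-C3 rises to a double bond: C3 is a ketone carbon that still bears the para-bromophenyl group. C5-C3 drops to a single bond. C2-C5 rises to a double bond, and C2, with O9 still on it, now has two double bonds: that is the ketene end of the chain, and C5 keeps its methyl group.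

Counted from the reactant at its lowest located minimum: electronic energies, gas phase, geometries from B3LYP-D3(BJ)/def2-SVP throughout. At B3LYP-D3(BJ)/def2-SVP this step's barrier is 35.6 kcal/mol, at B3LYP-D3(BJ)/def2-TZVP 31.3 kcal/mol: a move by -4.3 kcal/mol. Its class, 219 steps computed alike, has a median of -3.4 kcal/mol for that change, with eight of ten from -4.3 kcal/mol to -2.9 kcal/mol: this step lies at the lower edge of that span. Add the class's median to a barrier at B3LYP-D3(BJ)/def2-SVP: in eight of ten or more of these steps the sum lay within 0.9 kcal/mol of the barrier at B3LYP-D3(BJ)/def2-TZVP; on a next step of the class allow for as much. This step's own sum, 32.2 kcal/mol, misses its barrier at B3LYP-D3(BJ)/def2-TZVP by 0.9 kcal/mol: within the allowance.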